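Bonds to make and break in `COc1ccccc1[C-:6]([CH:2]=[CH2:7])[N+:9]#[C:5]C>>COc1ccccc1[C:6]1=[CH:2][CH2:7][C:5](C)=[N:9]1`: one bond forms, C5-C7, and none is drawn as breaking outright. The reactant is an open chain with two formal charges on neighbouring atoms: a negative charge on the carbanion carbon C6 and a positive one on N9. N9 sits between C6 and C5, with a triple bond to C5. C5 carries a methyl group. C6 carries two groups. One is a vinyl group, made of C2, which has one hydrogen, and the methylene end C7. The other is a phenyl ring with a methoxy group on the ring carbon next to the point of attachment. When C5 bonds to C7, the rest of the drawing shifts around it: C2-C7 drops to a single bond, C6-C2 rises to a double bond, and C5-N9 goes from triple to double. The product is a neutral five-membered ring with one nitrogen in it. In that ring, C7 is a methylene linking C2 to C5, and the charges are gone.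

This reaction's class has a card (a summary in numbers, counted over reactions of one class), which rests on 42 reactions of our own computing; each is, as drawn, a 1,5-electrocyclisation of a C-vinyl nitrile ylide; they all start from a C-vinyl nitrile ylide with methyl on the nitrile carbon and a second group on the carbanion carbon. The setting: electronic energy, ωB97M-V/def2-TZVP//B3LYP-D3(BJ)/def2-SVP, the gas phase; a barrier is measured from the minimum at the reactant end of the path. The card's median barrier is 8.9 kcal/mol, and eight of ten of its barriers lie between 7.8 kcal/mol and 9.3 kcal/mol. With each member left out in turn, the median of the others misses its barrier by 0.4 kcal/mol on the mean and comes within two kcal/mol for 98% of them. Made without this reaction, the estimate is 8.9 kcal/mol. The calculation on this reaction itself puts the barrier at 8.9 kcal/mol. Of the card's barriers eight in ten fill a range, and this one lies inside it. The estimate meets the calculated barrier to the tenth; the card's mean error is 0.4 kcal/mol. At the saddle point, C5-C7 measures 2.41 Å to 2.47 Å in eight of ten of the card's reactions, 2.43 Å by the card's estimate and 2.43 Å in the calculation.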